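`Fc1c(F)c(F)c(/[CH:8]=[CH:6]\[CH2:9][SiH3:2])c(F)c1F`

Si2-C8 and Si2-C9 are the bonds to be made and broken in `Fc1c(F)c(F)c(/[CH:8]=[CH:6]\[CH2:9][SiH3:2])c(F)c1F>>Fc1c(F)c(F)c([C@@H:8]([CH:6]=[CH2:9])[SiH3:2])c(F)c1F`. As drawn, from left to right, this step is a 1,3-silyl shift of an allylsilane.

What is the reactant? Its core is a chain of three carbons, C8, C6 and C9, with a double bond between C8 and C6 and a single bond between C6 and C9. C8 carries one hydrogen and a benzene ring whose other five positions all bear fluorine. C6 carries one hydrogen. C9 is a methylene carbon that also bears the silyl group, whose silicon, Si2, holds three hydrogens. As drawn, the ring on C8 and the carbon C9 on C6 stand cis across the double bond.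

What sits at the reacting atoms? Each of the three chain carbons bears hydrogen, and none of them bears fluorine. All five fluorines stand on the ring, and the ring is attached to the chain at C8 alone.

Which bonds change? Si2-C8 forms and Si2-C9 breaks. In the same step C9-C6 rises to a double bond and C6-C8 drops to a single bond. Si2 keeps its three hydrogens, and the bond from C8 to the ring stays in place.

What is new in the product? C9 is now the methylene end of a terminal vinyl group. C8 now bears four different groups, namely the ring, one hydrogen, the silyl group and the vinyl group, and it is drawn as a stereocentre of one configuration.

Counted from the reactant at its lowest located minimum; in this class one molecule passes through the saddle point; all at B3LYP-D3(BJ)/def2-SVP in the gas phase, the geometries and harmonic frequencies too. The energy that vibrations keep at absolute zero, the zero-point energy, differs between starting point and saddle point: that difference is added. This reaction's barrier: 48.7 kcal/mol in electronic energy, 47.4 kcal/mol with zero-point energy; the correction is -1.3 kcal/mol. In the 145 reactions counted for this class the median correction is -1.1 kcal/mol, four in five from -1.3 kcal/mol to -0.9 kcal/mol. Among these reactions a correction of -1.1 kcal/mol brought the electronic barrier to the one with zero-point energy, within a margin of 0.2 kcal/mol, in at least four cases in five. Here: 47.6 kcal/mol with the median correction, 47.4 kcal/mol by the calculation: 0.2 kcal/mol apart, inside the margin.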